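Look at the reaction as drawn, and at what sits on its reacting atoms: `CC(C)C/[N:1]=[C:7](\C)[N-:4][N+:6]#[C:2]C>>CC(C)C[n:1]1[c:2](C)[n:6][n:4][c:7]1C`. As drawn, from left to right, this step is a ring closure of an N-imidoyl nitrile imine to a 4H-1,2,4-triazole. What do you see at the two ends that meet? N1 carries an isobutyl group through its methylene carbon, and C2 carries a methyl group. C7 carries a methyl group as well. Each side is a single molecule, and both hold the same atoms. The reactant is an open chain: N1 is double-bonded to C7, C7 is single-bonded to N4, N4 is bonded to N6, and N6 is triple-bonded to C2. Where are its formal charges? You find the minus on N4 and the plus on N6. The product is a neutral five-membered ring of N1, C2, N6, N4 and C7, with three nitrogens and two carbons. What is new on the product side? C2-N1 forms, and this bond joins the two ends of the chain. What is gone? No bond breaks. C7-N1 drops to a single bond, and N4-C7 rises to a double bond. C2-N6, a triple bond on the left, is a ring bond on the right. Both levels are run on one set of geometries, from B3LYP-D3(BJ)/def2-SVP; electronic energies in the gas phase are used throughout; a reaction energy is the difference between the reactant and the product, each at its lowest located minimum. This step's reaction energy is -57.4 kcal/mol at B3LYP-D3(BJ)/def2-SVP and -56.3 kcal/mol at B3LYP-D3(BJ)/def2-TZVP; that is a shift of +1.1 kcal/mol. Among the 33 steps counted for this class, the same change of level shifts the reaction energy by +1.2 kcal/mol in the median, by +1.0 kcal/mol to +2.2 kcal/mol in eight of ten; this step is among those counted and lies inside that span. For a further step in this class, add 1.2 kcal/mol to its reaction energy at B3LYP-D3(BJ)/def2-SVP to estimate the one at B3LYP-D3(BJ)/def2-TZVP, usually to within 1.0 kcal/mol, that span's farthest reach from its median; it is the shift's spread that the margin measures: how near either level comes to the true value is another matter. Applied to this step, the rule turns -57.4 kcal/mol into -56.2 kcal/mol (plus 1.2 kcal/mol), against -56.3 kcal/mol at B3LYP-D3(BJ)/def2-TZVP, a gap of 0.1 kcal/mol, inside the margin.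

How often such an estimate holds was counted on some computed cases of the class; for further cases it may hold less often.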